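Which bonds, named by their atom labels, have to be made and broken in `C[C@H:2](O)[CH:6](O)[OH:5]>>O[CH:6]=[O:5].C[CH2:2]O`? A class here gathers steps in which the same bonds change; in this step a carbon-hydrogen bond forms, a carbon-carbon bond breaks, a hydrogen-oxygen bond breaks and a carbon-oxygen single bond becomes a double bond; its fellow members are steps that start from one molecule, from two public data sets, recomputed here. For the class it counts which bonds change and which of them share an atom, nothing else in the molecule; no member has more than 10 non-hydrogen atoms.

What is the starting molecule? It is propane-1,1,2-triol, a chain of three carbons. C6 stands at one end of the chain and bears two hydroxyl groups, one of them the O5-H5 group, and a hydrogen. C2 is the middle carbon: it bears a hydroxyl group, a hydrogen and a methyl group, and it is a stereocentre as drawn.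

Which named atoms change partners? H5 starts on O5 and ends on C2: O5-H5 breaks and the new bond C2-H5 forms. In the same step C6-C2 breaks, and C6-O5 rises to a double bond.

What do the reacting atoms make at the saddle point? There C2, C6, O5 and H5 form a ring of four atoms.

What comes out? Two molecules. One is formic acid, where C6 now bears a double-bonded O5. The other is ethanol, where C2 now bears the former H5 as its second hydrogen and is a stereocentre no longer.

In this class one molecule passes through the saddle point; its barriers here are measured from the minimum at the reactant end of the path, at B3LYP-D3(BJ)/def2-SVP, gas phase, on that level's own geometries and harmonic frequencies. No vibration is ever at rest; what all of them keep at absolute zero is the zero-point energy, and its change enters the barrier. This step's barrier goes from 80.5 kcal/mol in electronic energy to 75.3 kcal/mol with zero-point energy: by -5.2 kcal/mol. Over 191 counted steps of the class: a median correction of -4.9 kcal/mol, -5.7 kcal/mol to -3.9 kcal/mol for four in five; this step's correction lies inside that range. With 4.9 kcal/mol taken off, the electronic barrier met the barrier with zero-point energy within 1.0 kcal/mol in at least four of five counted steps; the same serves for a further step of the class. Applied here the rule yields 75.6 kcal/mol, the calculation 75.3 kcal/mol; that leaves 0.3 kcal/mol, which is inside the margin.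

How often such an estimate holds was counted on some computed cases of the class; for further cases it may hold less often.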